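`N[CH:8]1[C:1](=O)[CH2:2][CH2:3]1`

Both reactions open a four-membered ring that carries a carbonyl group on C1 and an amino group on C8. In both, C8-C1 breaks and the bond between C2 and C3 breaks. Two fragments leave: an enamine built on C8 and C3, and the ketene `[CH2:2]=[C:1]=O` built on C1 and C2. The four reacting atoms are the ring itself.

What is changed is the group on C3. In `N[CH:8]1[CH2:3][CH2:2][C:1]1=O` that carbon bears hydrogen, in `C[CH:3]1[CH2:2][C:1](=O)[CH:8]1N` a methyl group. C3 is an atom that gives up a ring bond, and it is the neighbour of C8. The hydrogen member runs as `N[CH:8]1[C:1](=O)[CH2:2][CH2:3]1>>N[CH:8]=[CH2:3].O=[C:1]=[CH2:2]`, the methyl member as `C[CH:3]1[CH2:2][C:1](=O)[CH:8]1N>>C/[CH:3]=[CH:8]\N.O=[C:1]=[CH2:2]`.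

How high is the barrier in each case, and what does the methyl group do to it? For everything below, energies are given in electronic energy at ωB97M-V/def2-TZVP//B3LYP-D3(BJ)/def2-SVP in the gas phase, unless something else is named, and a barrier is counted from the minimum at the reactant end of the path. The calculation finds that going from the hydrogen member to the methyl member lowers the barrier in electronic energy above the minimum at the reactant end of the path at ωB97M-V/def2-TZVP//B3LYP-D3(BJ)/def2-SVP in the gas phase by 6.2 kcal/mol, from 54.7 kcal/mol to 48.5 kcal/mol.

Where does each step end? According to the calculation, the reaction energy in electronic energy between the minima at the two ends of the path at ωB97M-V/def2-TZVP//B3LYP-D3(BJ)/def2-SVP in the gas phase for the hydrogen member, 18.1 kcal/mol, and that for the methyl member, 18.7 kcal/mol, are about the same.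

Now the transition states, bond by bond. As a convention, the bond orders are of Wiberg's kind, in the IAO basis, at B3LYP-D3(BJ)/def2-SVP. The methyl group stands on C3. How far has the breaking bond at that carbon come in each member? The calculation gives that the share of its change in bond order that C2-C3 has made at the transition state of the hydrogen member, 61%, and the share of its change in bond order that C3-C2 has made at the transition state of the methyl member, 66%, are about the same.

The other breaking bond, C8-C1, is one atom away from the changed position. What share of its change has it made? Here the calculation finds that the share of its change in bond order that C8-C1 has made at the transition state of the hydrogen member, 34%, is larger than that at the transition state of the methyl member, 27%.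

Which of the two bonds is further along within each member? In the calculation, at the transition state of the hydrogen member, C2-C3 is further along than C8-C1, and at the transition state of the methyl member, C8-C1 is less advanced than C3-C2.

How evenly do the bonds change? By the calculation, the synchronicity at the transition state of the methyl member, 0.59, is smaller than that at the transition state of the hydrogen member, 0.72.

Where along the path does the saddle point stand when the two breaking bonds are averaged? The calculation gives that the mean share of their change in bond order that the two breaking bonds have made at the transition state of the hydrogen member, 48%, and that at the transition state of the methyl member, 47%, are about the same, and the transition state is central in both members.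

What does the climb look like when the energies are taken with the method that also gave the geometries? The calculation yields a 50.0 kcal/mol barrier in electronic energy above the minimum at the reactant end of the path at B3LYP-D3(BJ)/def2-SVP in the gas phase for the hydrogen member. Its counterpart is a 43.4 kcal/mol barrier in electronic energy above the minimum at the reactant end of the path at B3LYP-D3(BJ)/def2-SVP in the gas phase for the methyl member.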